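Notes on one step, starting from the drawing. In `CC(C)(C)[C:7]1=[CH:2][C:9](=O)[C:5](=[O:3])[N:8]1C>>CC(C)(C)/[C:7](=[N:8]\C)[CH:2]=[C:9]=O.[C-:5]#[O+:3]`, a tert-butyl group sits on C7, a methyl group on N8, and a hydrogen on C2. The step drawn here, read from left to right, is a loss of carbon monoxide from a pyrrole-2,3-dione to an imidoylketene.

The reactant `C[N:8]1[C:5](=[O:3])[C:9](=O)[CH:2]=[C:7]1C(C)(C)C` is a single ring of five atoms, and two neighbouring carbonyl groups are part of that ring. C5 is the carbonyl carbon bonded to N8, with O3 as its oxygen. C9 is the other carbonyl carbon, bonded to C5 and C2, and its oxygen carries no label. The product side has two separate molecules. One is the open chain `C/[N:8]=[C:7](/[CH:2]=[C:9]=O)C(C)(C)C`, with a carbon-nitrogen double bond at one end of C2 and the ketene unit at the other. The second is `[C-:5]#[O+:3]`, made up of C5 and O3, with a formal negative charge on C5 and a formal positive charge on O3. Two bonds break: N8-C5 and C5-C9. No new bond joins atoms that were apart in the reactant. N8-C7 rises to a double bond. C2-C7 drops to a single bond. C9-C2 rises to a double bond, which gives C9 two double bonds, one to C2 and one to its oxygen. C5-O3 goes from a double bond to a triple bond.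

Only the level of the energy changes: the geometries are those of B3LYP-D3(BJ)/def2-SVP; all energies are electronic energies in the gas phase; each reaction energy is taken between the separate, relaxed molecules of the two sides. This step's reaction energy reads 44.9 kcal/mol at B3LYP-D3(BJ)/def2-SVP and 35.2 kcal/mol at ωB97M-V/def2-TZVP, a shift of -9.7 kcal/mol. Among the 226 steps counted for this class, the same change of level shifts the reaction energy by -10.5 kcal/mol in the median, by -11.2 kcal/mol to -9.6 kcal/mol in eight of ten; among those counted, this step lies inside that span. With a further step of this class in hand, the reaction energy at ωB97M-V/def2-TZVP is estimated as the one at B3LYP-D3(BJ)/def2-SVP less 10.5 kcal/mol; the margin is 0.9 kcal/mol (how far the span above reaches from its median); that margin is on the change of level alone. This step by the rule: 44.9 kcal/mol less 10.5 kcal/mol comes to 34.4 kcal/mol, where ωB97M-V/def2-TZVP gives 35.2 kcal/mol, 0.8 kcal/mol away, inside the margin.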